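`CC(C)(C)[C:7](/[CH:8]=[CH:6]\[CH3:3])=[O:5]>>CC(C)(C)/[C:7](=[CH:8]/[CH:6]=[CH2:3])[OH:5]`

`O=[N+]([O-])c1ccc([C:7](/[CH:8]=[CH:6]\[CH3:3])=[O:5])cc1>>O=[N+]([O-])c1ccc(/[C:7](=[CH:8]/[CH:6]=[CH2:3])[OH:5])cc1`

Read from left to right, both reactions drawn here are of one class: each is a [1,5] sigmatropic shift of hydrogen from a methyl group, cis to the carbonyl group, to the oxygen of an enone or enal, giving a dienol.

The same working part stands in both reactions: the methyl carbon C3, the alkene carbons C6 and C8, the carbonyl carbon C7 and the oxygen O5. Each starting molecule is a ketone with a carbon-carbon double bond between C6 and C8 right next to the carbonyl group, and the methyl group on C6 stands cis to that carbonyl group. The hydrogen H3 moves from the methyl carbon to the carbonyl oxygen: H3-C3 breaks and H3-O5 forms. In the same step, C3-C6 rises to a double bond, C6-C8 drops to a single bond, C8-C7 rises to a double bond and C7-O5 drops to a single bond. One group is changed, and it sits on C7, the atom whose bonds to C8 and O5 both change. The tert-butyl member carries a tert-butyl group there; the 4-nitrophenyl member carries a benzene ring with a nitro group para to C7. The bond from that group to C7 is drawn single on both sides. Each product is a dienol: a hydroxyl group on C7, double bonds at C7-C8 and C6-C3, and a methylene end at C3.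

The kind of energy and the level stay the same throughout: electronic energy, at B3LYP-D3(BJ)/def2-SVP; each structure is the one optimised in the gas phase, with the solvent model added by a single-point calculation; no lower barrier is named where the two lie within 1.0 kcal/mol; for either member a barrier is the height above the reactant at its lowest located minimum. In the gas phase the calculation gives 28.0 kcal/mol for the tert-butyl member and 26.9 kcal/mol for the 4-nitrophenyl member: the 4-nitrophenyl member has the lower barrier, by 1.1 kcal/mol. The tert-butyl member comes to a barrier of 29.3 kcal/mol in a conductor-like polarizable continuum model of acetonitrile, the 4-nitrophenyl member to one of 27.7 kcal/mol, a gap of 1.6 kcal/mol with the 4-nitrophenyl member as the lower. The barriers move by +1.3 kcal/mol for the tert-butyl member and by +0.8 kcal/mol for the 4-nitrophenyl member between the gas phase and the conductor-like model of acetonitrile; with its sign, as the 4-nitrophenyl member's barrier less the tert-butyl member's, the gap reads -1.1 kcal/mol and then -1.6 kcal/mol: a move of 0.5 kcal/mol. Among 93 counted pairs that 86 reactions of the class form, by size, the median move is 1.1 kcal/mol for a barrier and 0.1 kcal/mol for a gap, and eight gaps of ten move by 0.4 kcal/mol or less; of the 36 pairs whose gap is called in the gas phase, the order in the conductor-like model of acetonitrile is the same in 30, the reverse in none and too close to call in 6; this pair is among those counted. Should a further pair of this class come up, the gap in the gas phase carries over to the conductor-like model of acetonitrile as it is, within 0.4 kcal/mol in eight cases of ten; a single barrier is another matter: its median move, 1.1 kcal/mol, is at least twice the gap's, 0.1 kcal/mol; these numbers leave aside how near the continuum model comes to the truth. This pair's own move of the gap, 0.5 kcal/mol, lies beyond the 0.4 kcal/mol that covers eight cases of ten; and the order stands: the lower barrier is the 4-nitrophenyl member's in the gas phase and in the conductor-like model of acetonitrile.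

How often such an estimate holds was counted on some computed cases of the class; for further cases it may hold less often.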